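The bonds to be made and broken in `CC(=O)c1ccc([C@H:5]2[CH:8]=[C:3](C(F)(F)F)[O:1]2)cc1>>CC(=O)c1ccc(/[CH:5]=[CH:8]/[C:3](C(F)(F)F)=[O:1])cc1` all belong to one ring, the one through O1, C3, C8 and C5. The reactant holds a four-membered ring of one oxygen and three carbons, with a carbon-carbon double bond as part of the ring. C5 is its saturated carbon and a stereocentre: it bears one hydrogen and a benzene ring, and that benzene ring carries an acetyl group at the para position. C8 bears one hydrogen. C3 bears the trifluoromethyl group and is the carbon of the double bond that is joined to the ring oxygen. O1 links C3 and C5. One bond is lost outright: O1-C5 breaks, and the ring opens. O1-C3 rises to a double bond, the carbonyl of an open-chain ketone. C3-C8 drops to a single bond. C8-C5 rises to a double bond, drawn in the (E) form, with one hydrogen still on each of these two carbons. For this reaction's class there is a card (the numbers of one class's reactions, counted together), made from 54 reactions that we computed ourselves; as drawn, each is a four-electron ring opening of a 2H-oxete; they all start from a 2H-oxete with a group at position 2, the saturated carbon, a 3-methyl or 4-methyl-2H-oxete with a group at position 2, a 2-methyl-2H-oxete with a group at position 3 or 4, or a 2H-oxete with a trifluoromethyl group at position 4 and a group at position 2; where a reaction has more than one path, the card counts the one that forms the new stereogenic double bond in the (E) form. Energies are electronic energies at ωB97M-V/def2-TZVP//B3LYP-D3(BJ)/def2-SVP in the gas phase; a barrier counts from the minimum at the reactant end of the path. From 15.2 kcal/mol to 27.5 kcal/mol run the middle eight tenths of the card's barriers; the median of all is 21.2 kcal/mol. With each member left out in turn, the median of the others misses its barrier by 3.9 kcal/mol on the mean and comes within two kcal/mol for 31% of them. Made without this reaction, the estimate is 21.3 kcal/mol. The barrier that the calculation finds for this reaction is 20.3 kcal/mol. This barrier lies inside the span in which eight of ten of the card's barriers lie. Estimate and calculation lie 1.0 kcal/mol apart, the estimate too high; on the mean the card errs by 3.9 kcal/mol, so this miss is the smaller. At the saddle point, for O1-C5 eight of ten of the card's reactions have 1.96 Å to 2.01 Å, the card estimates 1.98 Å, and the calculation gives 1.99 Å.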